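Which bonds change between the labelled atoms when this azomethine imine meets this alkyne, and what barrier does the step have?

The groups on the reacting atoms can be read off the reaction as drawn: `O=C1CC[N+:1](=[CH2:6])[N-:7]1.FC(F)(F)c1ccc([C:2]#[CH:5])cc1>>O=C1CC[N:1]2[CH2:6][C:2](c3ccc(C(F)(F)F)cc3)=[CH:5][N:7]12`. As drawn, from left to right, this step is a 1,3-dipolar cycloaddition of an azomethine imine to an alkyne.

In `[CH2:6]=[N+:1]1CCC(=O)[N-:7]1`, N1 carries the formal positive charge and a double bond to C6, a methylene end with two hydrogens. N7 carries the formal negative charge and is bonded to N1 and to the carbon of a carbonyl group. Two further methylene groups and that carbonyl carbon link N1 to N7 in a five-membered ring. In `[CH:5]#[C:2]c1ccc(C(F)(F)F)cc1`, C2 and C5 are the two carbons of the triple bond. C2 bears a benzene ring with a trifluoromethyl group at the para position, and C5 bears one hydrogen.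

Two bonds form. C6-C2 joins the methylene end to the alkyne carbon that bears the benzene ring, and N7-C5 joins the negatively charged nitrogen to the alkyne carbon that bears the hydrogen. C6-N1 drops to a single bond. C2-C5, a triple bond in the alkyne, is a double bond in `O=C1CC[N:1]2[CH2:6][C:2](c3ccc(C(F)(F)F)cc3)=[CH:5][N:7]12`. N1 and N7 carry no formal charge in this product, and each has three bonds to carbon or nitrogen. The new ring runs through N1, C6, C2, C5 and N7, has five members as drawn, and shares both nitrogens with the ring of the starting molecule.

All barriers rest on electronic energies from B3LYP-D3(BJ)/def2-SVP; a barrier is counted from the separated molecules; every structure stays as optimised in the gas phase; a solvent model changes the energy alone. This step's barrier is 6.0 kcal/mol in the gas phase and 8.7 kcal/mol in a conductor-like polarizable continuum model of toluene: a change of +2.7 kcal/mol. Across the 187 steps counted in this class, the barrier shifts by a median of +1.7 kcal/mol, in eight of ten steps by +1.0 kcal/mol to +3.0 kcal/mol; this step belongs to those counted and lies within that span. If a further step of this class is in question, add 1.7 kcal/mol to the value in the gas phase, and the result estimates that step's barrier in the conductor-like model of toluene; that estimate has a margin of 1.3 kcal/mol (so far does the span reach from its median); the margin speaks of the shift alone and leaves open whether the continuum model is right; the margin of this class is larger than half of its median shift (1.3 kcal/mol against 1.7 kcal/mol): in eight of ten counted steps the barrier shifts the same way, by +1.0 kcal/mol at one end and +3.0 kcal/mol at the other. On the present step 6.0 kcal/mol plus 1.7 kcal/mol comes out at 7.7 kcal/mol; in the conductor-like model of toluene the calculation finds 8.7 kcal/mol; the two lie 1.0 kcal/mol apart, inside the margin; had nothing been added, 2.7 kcal/mol would lie between the two.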